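In the reaction `[CH:5]#[N+:6][CH2-:2].CC(C)(C)[C:1]#[C:4]C>>CC(C)(C)[C:1]1=[C:4](C)[CH:5]=[N:6][CH2:2]1`, the alkyne `C[C:4]#[C:1]C(C)(C)C` carries a tert-butyl group on C1 and a methyl group on C4. The step drawn here, read from left to right, is a 1,3-dipolar cycloaddition of a nitrile ylide to an alkyne. The ylide `[CH:5]#[N+:6][CH2-:2]` is a chain of three heavy atoms: C5 bears one hydrogen and is triply bonded to N6, which carries the formal positive charge, and N6 is singly bonded to C2, a methylene end with the formal negative charge. Each end of this chain meets one alkyne carbon: C5 bonds to C4, the carbon with the methyl group, and C2 bonds to C1, the carbon with the tert-butyl group. Two bonds form, C5-C4 and C2-C1, and the triple bond C4-C1 becomes a double bond. The product `C[C:4]1=[C:1](C(C)(C)C)[CH2:2][N:6]=[CH:5]1` is a neutral five-membered ring: C1 and C4 share the ring's carbon-carbon double bond, each with its alkyl group, C5 bears its hydrogen and a double bond to nitrogen, and C2 is a ring methylene. Both barriers are electronic energies in the gas phase, counted from the complex of the two partners, on geometries from B3LYP-D3(BJ)/def2-SVP. 16.7 kcal/mol at M06-2X/def2-TZVP, 16.2 kcal/mol at ωB97M-V/def2-TZVP: this step's barrier moves by -0.5 kcal/mol between the two. Computed alike, 61 steps of its class show a median move of -0.1 kcal/mol; between -0.5 kcal/mol and +0.3 kcal/mol fall eight of ten moves: this step lies at the lower edge of that span. Little comes from the class's median move, -0.1 kcal/mol, so look to the allowance; the ωB97M-V/def2-TZVP barrier of a next step computed alike is estimated from its M06-2X/def2-TZVP barrier by adding the class's median, and 0.4 kcal/mol is the allowance: for eight of ten or more of the counted steps the allowance was enough. With no median added, this step's two barriers, 16.7 kcal/mol and 16.2 kcal/mol, are 0.5 kcal/mol apart; once the median is added the distance is 0.4 kcal/mol (the sum: 16.6 kcal/mol): within the allowance. The 61 steps counted include this step.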